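In `C[C:9]#[N+:4][N-:7]/[CH:2]=[N:1]/c1ccccc1Cl>>C[c:9]1[n:4][n:7][cH:2][n:1]1-c1ccccc1Cl`, a methyl group sits on C9 and an ortho-chlorophenyl group on N1, and these two atoms stand at opposite ends of the reacting chain; C2, next to N1, carries a hydrogen atom. As drawn, from left to right, this step is a ring closure of an N-imidoyl nitrile imine to a 4H-1,2,4-triazole. The reactant `C[C:9]#[N+:4][N-:7]/[CH:2]=[N:1]/c1ccccc1Cl` is an open chain of five atoms in the sequence C9, N4, N7, C2, N1. Its nitrile imine part spans C9, N4 and N7: C9-N4 is drawn as a triple bond, N4 bears a formal positive charge and N7 a formal negative charge. Its imidoyl part is the double bond C2-N1, attached to N7 by the single bond N7-C2. The product `C[c:9]1[n:4][n:7][cH:2][n:1]1-c1ccccc1Cl` is a triazole, a five-membered ring of three nitrogen atoms and two carbon atoms, with no formal charge on any atom. One bond is new on the product side: C9-N1 forms and closes the ring between the two chain ends. No bond between two atoms is gone outright; what differs elsewhere is bond multiplicity. C2-N1 drops to a single bond and N7-C2 rises to a double bond. C9-N4, triple in the reactant, is a double bond in the ring as written with localised bonds. The geometries, the harmonic frequencies and the energies all come from one level, B3LYP-D3(BJ)/def2-SVP in the gas phase; throughout this class one molecule becomes another; the two reaction energies told here are taken between the reactant and the product, each at its lowest located minimum, as the product side's energy less the reactant side's. For this step the calculation gives a reaction energy of -48.9 kcal/mol in electronic energy and of -46.7 kcal/mol with zero-point energy: its correction is +2.2 kcal/mol. Zero-point energy is what vibrations hold even at absolute zero, and the correction is its change from the reactant side to the product side; no molecule is gained or lost here, so the correction reflects stiffer or softer vibrations, not more or fewer of them. Leaving the class aside and counting all 17,607 computed steps in which one molecule becomes another, none larger than 26 non-hydrogen atoms, the median correction is 0.0 kcal/mol, four in five from -0.9 kcal/mol to +1.9 kcal/mol; without a class to go by, the rule by the count of molecules gives the estimate: the electronic reaction energy itself, with a margin of 1.9 kcal/mol. Among 65 counted steps of this class the median correction is +2.4 kcal/mol; +2.1 kcal/mol to +2.7 kcal/mol holds four in five; this step lies inside that range. The reaction energy with zero-point energy of a further step of this class is estimated as its electronic reaction energy plus 2.4 kcal/mol, the margin being 0.3 kcal/mol, and at least four in five of the counted corrections lie that near the median; such a margin covers the correction alone and says nothing of how accurate either reaction energy is. This step by the count of molecules: -48.9 kcal/mol unchanged, against -46.7 kcal/mol from the calculation, a gap of 2.2 kcal/mol, outside the count's margin of 1.9 kcal/mol. The class's rule yields -48.9 kcal/mol plus 2.4 kcal/mol, that is -46.5 kcal/mol, and leaves 0.2 kcal/mol to the computed -46.7 kcal/mol: inside the class's margin of 0.3 kcal/mol; of the two the class's rule lands nearer. B3LYP-D3(BJ)/def2-SVP puts this step's electronic reaction energy too high: on the same geometries ωB97M-V/def2-TZVP gives -56.0 kcal/mol.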